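Which bonds are made and which are broken in the step `CC(C)(C)[c:5]1[n:11][n:6][cH:8][n:4][n:10]1.CO[C:2]#[CH:7]>>CO[C:2]1=[CH:7][C@H:8]2[N:6]=[N:11][C@:5]1(C(C)(C)C)[N:10]=[N:4]2`?

As drawn, from left to right, this step is a Diels-Alder reaction of an azine with an alkyne.

The bonds to be made are C5-C2 and C8-C7; no bond is drawn as broken outright, and no atom leaves. On the left stands `CC(C)(C)[c:5]1[n:11][n:6][cH:8][n:4][n:10]1`, a six-membered ring of four nitrogen atoms and two carbon atoms, in which N11 is bonded to N6, N10 is bonded to N4, and C5 and C8 stand across the ring from each other. C5 carries a tert-butyl group and C8 a hydrogen. Its partner `[CH:7]#[C:2]OC` is a terminal alkyne with a triple bond C2-C7; C2 carries a methoxy group and C7 a hydrogen. The new bond C5-C2 links the carbon with the tert-butyl group to the carbon with the methoxy group, and the new bond C8-C7 links the two carbons that carry hydrogen. On the right stands `CO[C:2]1=[CH:7][C@H:8]2[N:6]=[N:11][C@:5]1(C(C)(C)C)[N:10]=[N:4]2`, one bicyclic molecule with C5 and C8 as its bridgeheads, both drawn as stereocentres, and three bridges of two atoms each. C2-C7 is a double bond there. N10-N4 and N11-N6 rise to double bonds, while C5-N10, C5-N11, N4-C8 and N6-C8 drop to single bonds.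

In this class two molecules become one; everything here is at B3LYP-D3(BJ)/def2-SVP in the gas phase, the geometries and harmonic frequencies too; each reaction energy is the difference between the separate, relaxed molecules of the two sides: what the product side has, less what the reactant side has; free energies are for ideal gases at 298.15 K, each species at 1 atm; the entropy term of a correction is minus that temperature times the change of entropy, so a loss of entropy gives it a plus sign. This step's reaction energy: -48.3 kcal/mol in electronic energy, -29.8 kcal/mol in free energy; the correction is +18.5 kcal/mol. By itself the entropy term is +16.2 kcal/mol: of two molecules' translation and rotation only one molecule's is left in the product; the remaining +2.3 kcal/mol of the correction comes from zero-point energy and thermal enthalpy. Class aside, over 30,148 computed steps in which two molecules become one, none larger than 28 non-hydrogen atoms, the corrections centre on a median of +18.1 kcal/mol, with four in five between +16.0 kcal/mol and +19.8 kcal/mol; for a step whose class is not counted, that gives the rule by the count of molecules: electronic reaction energy plus 18.1 kcal/mol, margin 2.1 kcal/mol. That count is mostly of cycloadditions, though, and a whole class of any kind can lie outside its margin, often at about 15 kcal/mol. +17.7 kcal/mol is the median correction of 182 counted steps of this one class; four in five of them lie from +15.7 kcal/mol to +19.3 kcal/mol; this step lies inside that range. On a further step of the class the estimate of the reaction energy in free energy is its electronic reaction energy plus 17.7 kcal/mol, with a margin of 2.0 kcal/mol (that range's widest reach from the median: at least four in five of the counted corrections are inside that margin); such a margin covers the correction alone and says nothing of how accurate either reaction energy is. This step by the count of molecules: -30.2 kcal/mol, against -29.8 kcal/mol from the calculation, a gap of 0.4 kcal/mol, inside the count's margin of 2.1 kcal/mol. With the class known, -48.3 kcal/mol plus 17.7 kcal/mol comes to -30.6 kcal/mol, which leaves 0.8 kcal/mol to the computed -29.8 kcal/mol, inside the class's margin of 2.0 kcal/mol; the nearer estimate is the one by the count of molecules.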